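I picture the forecaster looking at `C[N:9](C)[C:3](=O)[NH:8][CH3:2]` and writing down its first thought. The forecaster reasoned that the methyl carbon would have to hop between two nitrogens that hang on one and the same carbon. It thought that such a hop should want the two nitrogens on opposite sides of the carbon. The forecaster argued that the urea skeleton would hold that angle too tight for this. It concluded that the methyl carbon would be held by weak partial bonds to both nitrogens.

I stop and check the drawing myself. The whole step is `C[N:9](C)[C:3](=O)[NH:8][CH3:2]>>C[N:9](C)[CH3:2].O=[C:3]=[NH:8]`. C2 is the methyl carbon on N8. N9 carries two further methyl groups. C3 is the carbonyl carbon, bonded to both nitrogens. C2-N9 forms. C2-N8 breaks. C3-N9 breaks. The four reacting atoms C2, N8, C3 and N9 make a ring of four at the saddle point. The products are `CN(C)C` and `N=C=O`. Good. That is all I can read off the lines.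

Back to the forecaster. It reasoned that nothing would help the step, neither a catalyst nor any charge. The forecaster held that three bonds would share one motion, so that bond-making would be spread thin. It thought that the lone pair on N9 could be offered to the methyl carbon only once the bond from the carbonyl carbon to that nitrogen was mostly gone. The forecaster expected that bond to be stretched a great deal at the saddle point. It expected the departing bond from the methyl carbon to be stretched as well. The forecaster judged that the products would lie above the reactant, so it expected the saddle point to look like the products. From all this it expected a very costly climb.

Now I take the geometry. In the reactant the calculation gives C2-N8 measuring 1.46 Å in the reactant as the data set optimised it and C3-N9 measuring 1.39 Å. At the saddle point it gives 2.12 Å for C2-N9 and 2.15 Å for C2-N8 and 1.52 Å for C3-N9 at the transition state. I set two of them side by side: C3-N9 at the transition state, 1.52 Å, is shorter than C2-N8, 2.15 Å. The vibration that belongs to this point is a single imaginary frequency of 581i cm-1.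

Lengths are one measure. I want a second one. A word on definitions: charges are IAO charges and bond orders are Wiberg bond orders in the IAO basis, at B3LYP-D3(BJ)/def2-SVP on the data set's geometries. The calculation finds a C2-N9 bond order of 0.45 at the transition state and a C2-N8 bond order of 0.42. For the bond at the carbonyl carbon it finds a C3-N9 bond order of 0.82. Its neighbour in the ring shows an N8-C3 bond order of 1.47. On how far each has come: C2-N8 has made 58% of its change in bond order, and C3-N9 has made 29% of its change in bond order. For the new bond, C2-N9 has made 44% of its change in bond order. I note the fact: at the transition state, C2-N8 is further along than C3-N9. Over the whole set, on average the three forming and breaking bonds stand at 44% of their change in bond order at the transition state.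

I look at the charges next. N8 is the atom that the methyl group leaves. The calculation puts -0.36 e on N8 in the reactant as the data set optimised it, and -0.53 e on N8 at the transition state. For the methyl carbon it puts -0.27 e on C2 in the reactant as the data set optimised it, and -0.22 e on C2 at the transition state.

Now I need energies. The convention comes before them: energies are given in electronic energy with zero-point energy at B97-D3/def2-mSVP in the gas phase, unless something else is named, and a barrier is counted from the reactant as the data set optimised it. The energies at B97-D3/def2-mSVP are those of the data set of Grambow, Pattanaik and Green; the set checked that the motion of the imaginary mode fits the bonds that change and reports no path followed down from the saddle point; bond orders, charges and any energy named at B3LYP-D3(BJ)/def2-SVP are ours, on the data set's geometries. The calculation gives a barrier of 72.7 kcal/mol in electronic energy with zero-point energy at B97-D3/def2-mSVP in the gas phase (above the reactant as the data set optimised it). Between the two sides it gives a reaction energy of 13.7 kcal/mol in electronic energy with zero-point energy at B97-D3/def2-mSVP in the gas phase (between the two sides as the data set optimised them). For the way back it gives a reverse barrier of 58.9 kcal/mol in electronic energy with zero-point energy at B97-D3/def2-mSVP in the gas phase (above the products as the data set optimised them together, as one complex).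

I go through the guesses one at a time. On the height of the climb: the blind forecast of 70.0 kcal/mol for the barrier in electronic energy with zero-point energy at B97-D3/def2-mSVP in the gas phase (above the reactant as the data set optimised it) came out 2.7 kcal/mol too low. On the bond that the methyl carbon gives up: the blind forecast of 2.05 Å for C2-N8 at the transition state came out 0.10 Å too short, which counts as a hit. On the bond at the carbonyl carbon: the forecast of 2.10 Å for C3-N9 came out 0.58 Å too long. On the look of the saddle point: the blind forecast that the transition state would be late does not hold: the transition state is central.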